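`COC(=O)[C:1](C(=O)OC)=[S+:9][O-:7].C[C:5]#[C:4]Br`

Student: When these two molecules meet, what happens in the ring of C1, S9, O7, C5 and C4, and how hard is it to get there?

Tutor: Let us begin with that ring of five atoms, and with the step as drawn: `COC(=O)[C:1](C(=O)OC)=[S+:9][O-:7].C[C:5]#[C:4]Br>>COC(=O)[C:1]1(C(=O)OC)[S:9][O:7][C:5](C)=[C:4]1Br`. The step drawn here, read from left to right, is a 1,3-dipolar cycloaddition of a sulfine (a thiocarbonyl oxide) to an alkyne. To name the two molecules, partner A is `COC(=O)[C:1](=[S+:9][O-:7])C(=O)OC`, which bears C1, O7 and S9, and partner B is `C[C:5]#[C:4]Br`, which bears C4 and C5.

Now read the two sides against each other, atom by atom. On the left, C1 carries two ester groups and is double-bonded to S9. S9 bears a positive formal charge and O7 a negative one. In the other molecule, C5 carries the methyl group, C4 carries the bromine, and a triple bond joins the two carbons. On the right, C1 is bonded to C4 and O7 is bonded to C5, so the ring closes. Two bonds form: C1-C4 and O7-C5. C1-S9 drops to a single bond and C4-C5 drops to a double bond. S9-O7 is drawn single on both sides, and the formal charges are gone.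

That leaves several open questions. How far has each new bond come at the saddle point? Where does that point lie between the two ends? Which orbital pair lies closer in energy? What does it cost to bend each partner into shape? How high is the barrier, and where does the step end?

Take the geometry to begin with. The optimised structure has C1-C4 at 2.26 Å and O7-C5 at 2.19 Å at the transition state. The path ends with a C1-C4 distance of 1.51 Å at the product end of the path and an O7-C5 distance of 1.36 Å. For the bonding, bond orders are Wiberg bond orders in the IAO basis and charges are IAO charges, at B3LYP-D3(BJ)/def2-SVP. The bond order of C1-C4 at the transition state, 0.31, and that of O7-C5, 0.27, are about the same. Among the bonds present in the two partners, the calculation shows a bond order of 1.28 for C1-S9 at the transition state, a bond order of 2.38 for C4-C5 and a bond order of 1.21 for S9-O7. The two forming bonds have made 28% of their change in bond order on average, and the transition state is early. The path runs in one stage.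

Next, the frontier orbitals of the two partners. The gap from the HOMO of partner B to the LUMO of partner A at B3LYP-D3(BJ)/def2-SVP, 3.5 eV, is smaller than the gap from the HOMO of partner A to the LUMO of partner B at B3LYP-D3(BJ)/def2-SVP, 7.8 eV.

Turning to energies, what follows is free energy (low modes after Grimme, 1 atm) at ωB97M-V/def2-TZVP on geometries from B3LYP-D3(BJ)/def2-SVP in the gas phase, with each barrier counted from the complex of the two partners, wherever nothing else is named. What does the bending cost? The electronic distortion energy of partner A at B3LYP-D3(BJ)/def2-SVP in the gas phase, 13.3 kcal/mol, and that of partner B, 13.2 kcal/mol, are about the same. Against that cost stands an electronic interaction energy of -14.6 kcal/mol between the two distorted partners at the transition state at B3LYP-D3(BJ)/def2-SVP in the gas phase.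

So how high is the step? The calculation gives a barrier of 30.5 kcal/mol in free energy (low modes after Grimme, 1 atm) above the complex of the two partners at ωB97M-V/def2-TZVP//B3LYP-D3(BJ)/def2-SVP in the gas phase. And the far end of the path? There we arrive at a reaction energy that comes to -47.1 kcal/mol in free energy (low modes after Grimme, 1 atm) between the minima at the two ends of the path at ωB97M-V/def2-TZVP//B3LYP-D3(BJ)/def2-SVP in the gas phase.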